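Two bonds have to be made and none broken in `C[C:7]#[N+:3][S-:1].C/[N:4]=[CH:8]/CC(F)F>>C[C:7]1=[N:3][S:1][N:4](C)[C@H:8]1CC(F)F`: C7-C8 and S1-N4. As drawn, from left to right, this step is a 1,3-dipolar cycloaddition of a nitrile sulfide to an imine. This way round is one of two ways in which these two partners could add; calculation alone does not settle which way such partners take in an experiment. The left side holds two molecules. In the nitrile sulfide `C[C:7]#[N+:3][S-:1]`, the reacting chain runs C7, N3, S1: a methyl group stands on C7, a triple bond joins C7 to N3, N3 bears a formal positive charge, and the terminal S1 bears a formal negative charge. In the imine `C/[N:4]=[CH:8]/CC(F)F`, a double bond joins N4 to C8; N4 carries a methyl group, while C8 carries one hydrogen and a difluoroethyl group, a methylene linked to a carbon that holds two fluorines. The right side is one molecule, `C[C:7]1=[N:3][S:1][N:4](C)[C@H:8]1CC(F)F`, a five-membered ring of C7, N3, S1, N4 and C8 with no formal charge on any atom. C7-N3, a triple bond on the left, is a double bond in this ring. C8-N4 drops to a single bond. C8 is drawn as a stereocentre in the product, with four different neighbours: hydrogen, the difluoroethyl group, N4 and C7. Reaction energies are differences between the separate, relaxed molecules of the two sides; electronic energies in the gas phase are used throughout; both levels are run on one set of geometries, from B3LYP-D3(BJ)/def2-SVP. The reaction energy of this step is -29.1 kcal/mol at B3LYP-D3(BJ)/def2-SVP, -27.1 kcal/mol at B3LYP-D3(BJ)/def2-TZVP: the reaction energy shifts by +2.0 kcal/mol. Over 69 counted steps of this class, the shift has its median at +5.1 kcal/mol; +3.6 kcal/mol to +6.6 kcal/mol holds eight of ten; this step is not among those counted; it lies under that span. For a further step of this class, the reaction energy at B3LYP-D3(BJ)/def2-TZVP is estimated as the one at B3LYP-D3(BJ)/def2-SVP plus 5.1 kcal/mol; the margin is 1.5 kcal/mol, as far as that span reaches from the median; that margin is on the change of level alone. On this step: -29.1 kcal/mol plus 5.1 kcal/mol gives -24.0 kcal/mol; the calculation at B3LYP-D3(BJ)/def2-TZVP has -27.1 kcal/mol; 3.1 kcal/mol apart, outside the margin. With the geometries unchanged, a better level, ωB97M-V/def2-TZVP, gives this step a reaction energy of -37.4 kcal/mol.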